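`COC(=O)O[CH2:6][C:1](=O)[CH:8]=[N+:3]=[N-:9]`

C1 is the carbonyl carbon of the reactant, and it has two carbon neighbours besides its oxygen. On one side stands C6, a methylene group whose other substituent is the methyl carbonate group, joined through an oxygen atom. On the other side stands C8, which carries one hydrogen and the diazo unit: N3, positive as drawn, and N9 at the end of the chain, negative as drawn.

What does the reaction make of this? As drawn it is `COC(=O)O[CH2:6][C:1](=O)[CH:8]=[N+:3]=[N-:9]>>COC(=O)O[CH2:6][CH:8]=[C:1]=O.[N:3]#[N:9]`. The right side holds two molecules: a ketene that keeps the carbonate group, and dinitrogen.

Which bonds must change? N3 and N9 part from the carbon skeleton as one molecule, so C8-N3 breaks and N3-N9 rises to a triple bond. C6 is bonded to C1 on the left and to C8 on the right, so C6-C1 breaks and C6-C8 forms. C1-C8 rises to a double bond. That makes two bonds that break and one that forms, and the other two changes are changes of order.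

What does each carbon look like on the two sides? C8 has three neighbours on both sides: it exchanges N3 for C6 and keeps its hydrogen. C6 has four neighbours on both sides: it exchanges C1 for C8 and keeps its two hydrogens and its carbonate oxygen. C1 has three neighbours on the left and two on the right, C8 and its oxygen, each joined to it by a double bond. The methyl carbonate group is the same on both sides.

How many steps does this take? In the calculation all of these changes belong to one step, with one saddle point between the diazo ketone and the two products. How high is that saddle point?

No structure was relaxed in a solvent: each number there rests on single points at the gas-phase geometries and is set against the gas phase; energies are electronic, at B3LYP-D3(BJ)/def2-SVP, the barrier counted from the minimum at the reactant end of the path; 0.5 kcal/mol or less counts as about the same. The step in question takes C6 from C1 to C8 and sets dinitrogen free. The calculation gives it a barrier of 44.8 kcal/mol in the gas phase.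

In acetonitrile the conductor-like model lowers the barrier by 0.6 kcal/mol and SMD lowers it by 0.1 kcal/mol: the second counts as about the same as in the gas phase. In toluene the conductor-like model lowers the barrier by 0.4 kcal/mol and SMD raises it by 0.7 kcal/mol: the first counts as about the same as in the gas phase. Acetonitrile and toluene leave the barrier about where the other does, 0.2 kcal/mol apart, both in the conductor-like model.

Charges are IAO charges. The labelled atoms are C1, C6, C8, N3 and N9 as drawn: at them C6-C8 forms, C6-C1 and C8-N3 break, C1-C8 rises to a double bond and N3-N9 rises to a triple bond. At the transition state the labelled atoms bear 0.36 e less charge, signs aside, than at the reactant end of the path. Take 100 steps computed alike whose labelled atoms bear over 0.10 e less charge, signs aside, at the transition state: acetonitrile in the conductor-like model lowers the barrier in 31 of them, leaves it about the same in 36 and raises it in 33; this step is among the 31 with the lower barrier; in SMD acetonitrile leaves this step's barrier about the same. With the geometries unchanged, a better level, ωB97M-V/def2-TZVP, gives this step a gas-phase barrier of 35.9 kcal/mol.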